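Two bonds have to be made in `O=[N+]([O-])c1ccc([N:8]=[N+:9]=[N-:3])cc1.C/[CH:4]=[CH:2]\C=O>>C[C@H:4]1[N:8](c2ccc([N+](=O)[O-])cc2)[N:9]=[N:3][C@H:2]1C=O`: N8-C4 and N3-C2. The chain N8, N9, N3 meets the alkene carbons C4 and C2, and its two ends take one carbon each. N8 keeps the benzene ring with its nitro group, C4 keeps the methyl group and C2 keeps the carbonyl group. In the drawing, C4-C2 drops to a single bond and N8-N9 drops to a single bond. The step drawn here, read from left to right, is a 1,3-dipolar cycloaddition of an azide to an alkene.

Where does the saddle point of this step lie, and on which geometries do the energies stand? The saddle point and the minima on both sides were optimised at B3LYP-D3(BJ)/def2-SVP, and every other level here is a single point on those geometries. At the saddle point the reacting atoms form a ring of five atoms. The transition state is s-cis: the oxygen of the carbonyl group on C2 stands on the same side of its bond to C2 as the double bond C4-C2.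

How high is this saddle point at the geometry's own level? One convention comes ahead of the answer: unless something else is named, barriers are counted from the separated molecules and given in electronic energy, in the gas phase, at B3LYP-D3(BJ)/def2-SVP. For this step the calculation arrives at a barrier of 11.2 kcal/mol above the separated molecules, in electronic energy at B3LYP-D3(BJ)/def2-SVP in the gas phase.

What do the single points give for the same saddle point? Keeping the basis set of the geometry, one of them comes to a barrier of 19.4 kcal/mol above the separated molecules, in electronic energy at B3LYP/def2-SVP//B3LYP-D3(BJ)/def2-SVP in the gas phase. A new functional on a new basis set brings a barrier of 13.9 kcal/mol above the separated molecules, in electronic energy at PBE0-D3(BJ)/def2-TZVP//B3LYP-D3(BJ)/def2-SVP in the gas phase. A third functional then appears on three basis sets. On the basis set of the geometry it has a barrier of 15.2 kcal/mol above the separated molecules, in electronic energy at ωB97X-D/def2-SVP//B3LYP-D3(BJ)/def2-SVP in the gas phase. Its second basis set brings a barrier of 18.8 kcal/mol above the separated molecules, in electronic energy at ωB97X-D/def2-TZVP//B3LYP-D3(BJ)/def2-SVP in the gas phase, and its third brings a barrier of 15.9 kcal/mol above the separated molecules, in electronic energy at ωB97X-D/6-311+G(d,p)//B3LYP-D3(BJ)/def2-SVP in the gas phase.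

Where does the product stand against the reactants at each level? The geometry's own level has a reaction energy that comes to -23.8 kcal/mol between the separate, relaxed molecules of the two sides, in electronic energy at B3LYP-D3(BJ)/def2-SVP in the gas phase. The single point on the same basis set has a reaction energy that comes to -16.1 kcal/mol between the separate, relaxed molecules of the two sides, in electronic energy at B3LYP/def2-SVP//B3LYP-D3(BJ)/def2-SVP in the gas phase. Next in the same order comes a reaction energy that comes to -27.5 kcal/mol between the separate, relaxed molecules of the two sides, in electronic energy at PBE0-D3(BJ)/def2-TZVP//B3LYP-D3(BJ)/def2-SVP in the gas phase. The third functional has a reaction energy that comes to -31.4 kcal/mol between the separate, relaxed molecules of the two sides, in electronic energy at ωB97X-D/def2-SVP//B3LYP-D3(BJ)/def2-SVP in the gas phase on its first basis set. Its second brings a reaction energy that comes to -25.7 kcal/mol between the separate, relaxed molecules of the two sides, in electronic energy at ωB97X-D/def2-TZVP//B3LYP-D3(BJ)/def2-SVP in the gas phase, and its third brings a reaction energy that comes to -29.0 kcal/mol between the separate, relaxed molecules of the two sides, in electronic energy at ωB97X-D/6-311+G(d,p)//B3LYP-D3(BJ)/def2-SVP in the gas phase.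

How far does each barrier stand from the one at the geometry's own level? Starting again on the basis set of the geometry, in electronic energy in the gas phase, the change from B3LYP-D3(BJ)/def2-SVP to B3LYP/def2-SVP//B3LYP-D3(BJ)/def2-SVP raises the barrier, counted from the separated molecules, by 8.2 kcal/mol. With functional and basis set both new, in electronic energy in the gas phase, the change from B3LYP-D3(BJ)/def2-SVP to PBE0-D3(BJ)/def2-TZVP//B3LYP-D3(BJ)/def2-SVP raises the barrier, counted from the separated molecules, by 2.7 kcal/mol. For the third functional on the basis set of the geometry, in electronic energy in the gas phase, the change from B3LYP-D3(BJ)/def2-SVP to ωB97X-D/def2-SVP//B3LYP-D3(BJ)/def2-SVP raises the barrier, counted from the separated molecules, by 4.0 kcal/mol. On its second basis set, in electronic energy in the gas phase, the change from B3LYP-D3(BJ)/def2-SVP to ωB97X-D/def2-TZVP//B3LYP-D3(BJ)/def2-SVP raises the barrier, counted from the separated molecules, by 7.6 kcal/mol. On its third, in electronic energy in the gas phase, the change from B3LYP-D3(BJ)/def2-SVP to ωB97X-D/6-311+G(d,p)//B3LYP-D3(BJ)/def2-SVP raises the barrier, counted from the separated molecules, by 4.7 kcal/mol.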